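Let us start with what is drawn on the board, `CO[C:1]([O:5][C@H:6](C(F)(F)F)[CH:7]=[CH2:3])=[CH2:4]`. C1 carries a methoxy group, the terminal methylene C4 and the oxygen O5. O5 is bonded to C6, and C6 bears the trifluoromethyl group and the vinyl unit made of C7 and the methylene end C3. Counting from C4 through C1, O5, C6 and C7 to C3, we have six atoms in a chain, with a double bond at each end.

To reach `CO[C:1](=[O:5])[CH2:4][CH2:3]/[CH:7]=[CH:6]/C(F)(F)F`, C4-C3 forms and O5-C6 breaks. Along with that, C1-O5 rises to a double bond and C6-C7 rises to a double bond, while C4-C1 drops to a single bond and C7-C3 drops to a single bond. What comes out is a methyl ester with the trifluoromethyl group on the new alkene.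

At the saddle point the reacting atoms form a ring of six atoms, and its shape is a boat. The saddle point and the minima on both sides were optimised at B3LYP-D3(BJ)/def2-SVP, and all the other levels are single points on those geometries.

Two questions are open for us. How high is the barrier for this one step at each level? And by how much does each number differ from that of the geometry's own level?

Here we need energies, and we fix our convention: what follows is electronic energy at B3LYP-D3(BJ)/def2-SVP in the gas phase wherever nothing else is named, with each barrier counted from the reactant at its lowest located minimum.

Now the barriers, one level after another: on the geometries optimised at B3LYP-D3(BJ)/def2-SVP, the saddle point's and those of the minima on both sides, the barrier in electronic energy above the reactant at its lowest located minimum in the gas phase comes to 20.7 kcal/mol at B3LYP-D3(BJ)/def2-SVP, 20.2 kcal/mol at B3LYP-D3(BJ)/def2-TZVP, 28.2 kcal/mol at M06-2X/def2-TZVP, 22.9 kcal/mol at PBE0-D3(BJ)/def2-TZVP, 27.1 kcal/mol at ωB97M-V/def2-TZVP and 27.2 kcal/mol at ωB97X-D/def2-SVP.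

The reaction energy we note once, at the geometry's own level, where the calculation gives a reaction energy of -38.8 kcal/mol in electronic energy between the separate, relaxed molecules of the two sides at B3LYP-D3(BJ)/def2-SVP in the gas phase.

Next we write the shifts, in the same order of levels. We begin with the same name and the other basis set: set against B3LYP-D3(BJ)/def2-SVP, B3LYP-D3(BJ)/def2-TZVP//B3LYP-D3(BJ)/def2-SVP moves the barrier, counted from the reactant at its lowest located minimum, by 0.5 kcal/mol, which counts as about the same, both in electronic energy in the gas phase. Then comes the second entry: set against B3LYP-D3(BJ)/def2-SVP, M06-2X/def2-TZVP//B3LYP-D3(BJ)/def2-SVP raises the barrier, counted from the reactant at its lowest located minimum, by 7.5 kcal/mol, both in electronic energy in the gas phase. For the third entry, set against B3LYP-D3(BJ)/def2-SVP, PBE0-D3(BJ)/def2-TZVP//B3LYP-D3(BJ)/def2-SVP raises the barrier, counted from the reactant at its lowest located minimum, by 2.2 kcal/mol, both in electronic energy in the gas phase. For the fourth, set against B3LYP-D3(BJ)/def2-SVP, ωB97M-V/def2-TZVP//B3LYP-D3(BJ)/def2-SVP raises the barrier, counted from the reactant at its lowest located minimum, by 6.4 kcal/mol, both in electronic energy in the gas phase. And for the remaining one, set against B3LYP-D3(BJ)/def2-SVP, ωB97X-D/def2-SVP//B3LYP-D3(BJ)/def2-SVP raises the barrier, counted from the reactant at its lowest located minimum, by 6.5 kcal/mol, both in electronic energy in the gas phase.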